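Student: when somebody quotes the barrier of this rearrangement, which number do they mean?

Let us begin with the bonds. In `CCC(=O)/[CH:4]=[CH:6]/[CH2:5][O:8][C:3](C)=[CH2:2]` one bond has to be made and one has to go: C2-C4 forms, and O8-C5 breaks. The other four bonds of the reacting chain change their order as drawn. C3-O8 rises to a double bond, and so the enol ether turns into a ketone. C5-C6 rises to a double bond, which gives the vinyl group of the product. C2-C3 drops to a single bond, and C6-C4 drops to a single bond too. The outcome is `CCC(=O)[C@@H:4]([CH2:2][C:3](C)=[O:8])[CH:6]=[CH2:5]`, in which C4 carries the propanoyl group, the new methylene arm and the vinyl group.

At the transition state the reacting atoms C2, C3, O8, C5, C6 and C4 form a ring of six atoms, and the calculation describes its shape as a chair, with the propanoyl carbonyl group s-cis to the reacting C6-C4 double bond. Everything happens within one molecule, and there is one saddle point to talk about.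

Now your question splits into smaller ones. How high does this saddle point lie? From which starting point is the height counted? What do other levels of theory say for the very same geometries? What does a surrounding medium do to the number?

A convention comes before any number: unless something else is named, an energy here is an electronic energy at ωB97M-V/def2-TZVP on geometries from B3LYP-D3(BJ)/def2-SVP in the gas phase, and a barrier is counted from the reactant at its lowest located minimum. Under that convention the calculation finds a barrier of 33.8 kcal/mol in electronic energy above the reactant at its lowest located minimum at ωB97M-V/def2-TZVP//B3LYP-D3(BJ)/def2-SVP in the gas phase.

The starting point is the next thing to look at. Following the path back from the saddle point leads to a minimum of its own, and counting from there yields a barrier of 28.4 kcal/mol in electronic energy above the minimum at the reactant end of the path at ωB97M-V/def2-TZVP//B3LYP-D3(BJ)/def2-SVP in the gas phase.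

Then the level of theory. Side by side, keeping the structures of the saddle point and of the minima on both sides as B3LYP-D3(BJ)/def2-SVP gave them, the barrier in electronic energy above the reactant at its lowest located minimum in the gas phase is 28.2 kcal/mol at B3LYP-D3(BJ)/def2-SVP, 30.9 kcal/mol at B3LYP/6-31G(d), 35.3 kcal/mol at ωB97X-D/def2-SVP and 33.8 kcal/mol at ωB97M-V/def2-TZVP. Against the level of the geometry itself, going from B3LYP-D3(BJ)/def2-SVP to B3LYP/6-31G(d)//B3LYP-D3(BJ)/def2-SVP, in electronic energy in the gas phase, raises the barrier, counted from the reactant at its lowest located minimum, by 2.7 kcal/mol. Likewise, going from B3LYP-D3(BJ)/def2-SVP to ωB97X-D/def2-SVP//B3LYP-D3(BJ)/def2-SVP, in electronic energy in the gas phase, raises the barrier, counted from the reactant at its lowest located minimum, by 7.1 kcal/mol.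

The medium stands at the end. For the toluene models, going from the gas phase to a conductor-like polarizable continuum model of toluene at B3LYP-D3(BJ)/def2-SVP, in electronic energy, moves the barrier, counted from the reactant at its lowest located minimum, by 0.8 kcal/mol, which counts as about the same, and going from the gas phase to the SMD (solvation model based on density) continuum model of toluene at B3LYP-D3(BJ)/def2-SVP, in electronic energy, moves the barrier, counted from the reactant at its lowest located minimum, by 0.2 kcal/mol, which counts as about the same. For acetonitrile, going from the gas phase to a conductor-like polarizable continuum model of acetonitrile at B3LYP-D3(BJ)/def2-SVP, in electronic energy, lowers the barrier, counted from the reactant at its lowest located minimum, by 1.6 kcal/mol.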